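Look at the bonds in `C[Si:2](C)(C)[N:5]1C[C@H](C(F)F)[C:8]1=[O:3]>>C[Si:2](C)(C)[O:3][C:8]1=[N:5]C[C@@H]1C(F)F`: which ones have to be made and broken? Si2-O3 forms and Si2-N5 breaks, so silicon ends up on the oxygen, and you can read that straight off the two sides. Is that all? Check the two atoms in between. On the left, C8 carries a double bond to O3 and a single bond to N5. On the right the two bonds have traded places: N5-C8 rises to a double bond and C8-O3 drops to a single bond. That makes four bonds in play, one forming, one breaking and two changing order, all along the chain Si2, N5, C8, O3.

Now take the left side on its own, `C[Si:2](C)(C)[N:5]1C[C@H](C(F)F)[C:8]1=[O:3]`. You have a four-membered lactam: the ring runs from N5 through a methylene carbon and a carbon bearing the difluoromethyl group to C8, and back to N5. N5 carries the trimethylsilyl group, and O3 stands outside the ring on C8. What do you get on the right, `C[Si:2](C)(C)[O:3][C:8]1=[N:5]C[C@@H]1C(F)F`? The same ring of four atoms, now with its carbon-nitrogen double bond, and the trimethylsilyl group bonded to O3 outside the ring.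

Which parts stay out of all this? The three methyl groups stay on silicon, the difluoromethyl group stays on its ring carbon, and no carbon-carbon bond changes. So the event comes down to silicon passing from nitrogen to oxygen across the amide unit, with no other partner on the drawing. What does it cost to carry silicon across?

No structure was relaxed in a solvent: each number there rests on single points at the gas-phase geometries and is set against the gas phase; energies are electronic, at B3LYP-D3(BJ)/def2-SVP, the barrier counted from the minimum at the reactant end of the path; 0.5 kcal/mol or less counts as about the same. For the step as drawn, the calculation finds a barrier of 39.6 kcal/mol in the gas phase. In the conductor-like model acetonitrile raises the barrier by 1.6 kcal/mol and toluene raises it by 0.8 kcal/mol. In SMD acetonitrile raises the barrier by 1.2 kcal/mol and toluene raises it by 0.8 kcal/mol. For each solvent the two continuum models, the conductor-like one and SMD, give barriers within 0.5 kcal/mol of each other. Charges are IAO charges. The labelled atoms are the silicon Si2, the carbonyl oxygen O3, the ring nitrogen N5 and the carbonyl carbon C8, and at them Si2-O3 forms, Si2-N5 breaks, N5-C8 rises to a double bond and C8-O3 drops to a single bond. At the transition state the labelled atoms bear about as much charge, signs aside, as at the reactant end of the path. Of every 100 steps computed alike whose labelled atoms bear about as much charge, signs aside, at the transition state, acetonitrile in the conductor-like model lowers the barrier in 47, leaves it about the same in 35 and raises it in 18: this step is one of the 18 with the higher barrier; in SMD acetonitrile raises this step's barrier.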